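`N[C@H:1]1[C:8](=O)[N:4](O)[CH2:9]1`

You have an amino group on C1, a carbonyl oxygen on C8, a hydroxy group on N4, and two hydrogens on C9. Here is the whole reaction as drawn: `N[C@H:1]1[C:8](=O)[N:4](O)[CH2:9]1>>N[CH:1]=[CH2:9].O=[C:8]=[N:4]O`. A class means here the same pattern of bonds that form, break or change their order, between the same elements; its members are steps of two public data sets, computed anew.

What is the reactant? Walk round its ring: C1 is bonded to C8, C8 to N4, N4 to C9, and C9 back to C1, a ring of four atoms. The carbonyl carbon C8 stands next to the ring nitrogen N4, which gives you an amide inside the ring: this molecule is a beta-lactam. C1 also bears one hydrogen, and it is the stereocentre of the molecule. No atom carries a formal charge on either side of the arrow.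

Now, which bonds must change? You start with one molecule and end with two, so the ring has to open in two places. C1-C8 breaks, and C9-N4 breaks. Look at where these two bonds lie: they stand on opposite sides of the ring and share no atom. Which atoms react, then? All four ring atoms do, each losing one of its ring bonds. The amino group, the hydroxy group and the carbonyl oxygen stand outside the list of changing bonds, and no hydrogen moves to another atom.

What do you get? C1-C9 rises to a double bond, which gives vinylamine, `[CH2:9]=[CH:1]N`, with the amino group still on C1, and C1 is no longer a stereocentre. N4-C8 rises to a double bond, which gives hydroxy isocyanate, `O=[C:8]=[N:4]O`, with C8 bearing its oxygen and N4 its hydroxy group.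

Both barriers are electronic energies in the gas phase, counted from the minimum at the reactant end of the path, on geometries from B3LYP-D3(BJ)/def2-SVP. Between B3LYP/def2-SVP and B3LYP-D3(BJ)/def2-SVP this step's barrier moves by -0.4 kcal/mol: from 46.2 kcal/mol to 45.8 kcal/mol. The class's own record, 85 steps computed alike: a median move of -0.5 kcal/mol, eight of ten from -0.8 kcal/mol to +0.1 kcal/mol: this step lies inside that span. A small median move, -0.5 kcal/mol: what counts on a next step of this class computed alike is the allowance, 0.6 kcal/mol around the barrier at B3LYP/def2-SVP with the median added: it held in eight of ten or more of these steps. On this step itself 46.2 kcal/mol with the median added gives 45.7 kcal/mol, 0.1 kcal/mol from the 45.8 kcal/mol at B3LYP-D3(BJ)/def2-SVP: within that allowance; with nothing added the two barriers lie 0.4 kcal/mol apart; this step is one of the 85 steps counted.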